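Read the step `C=C/[CH:6]=[N+:4](/C)[CH2-:5].C[C:9](CC#N)=[CH2:8]>>C=C[C@H:6]1[N:4](C)[CH2:5][C@@:9](C)(CC#N)[CH2:8]1` and ask which bonds have to be made and which have to be undone. Two bonds form, C6-C8 and C5-C9. C6-N4 drops to a single bond, and C8-C9 drops to a single bond. What do the drawn atoms carry into the product? C6 bears the vinyl group, N4 a methyl group, and C9 both a methyl group and the cyanomethyl group, while C5 and C8 are methylene ends. In the product C6, N4, C5, C9 and C8 make a ring of five atoms. As drawn, from left to right, this step is a 1,3-dipolar cycloaddition of an azomethine ylide to an alkene. At the saddle point the reacting atoms form a ring of five atoms, and the transition state is endo, with methyl as the reference group.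

The saddle point and the minima on both sides were optimised at B3LYP-D3(BJ)/def2-SVP, and every other level here is a single point on those geometries. That leaves three things to ask. How high is the barrier at the level of the geometry? Does the starting point of the count matter? And what number do other levels put on this same saddle point?

Here the level is B3LYP-D3(BJ)/def2-SVP in the gas phase, energies are told in electronic energy and a barrier is measured from the separated molecules, save where something else is named. On the first question, the calculation finds a barrier that comes to 0.3 kcal/mol above the separated molecules, in electronic energy at B3LYP-D3(BJ)/def2-SVP in the gas phase. A second starting point is on offer, and it gives a barrier that comes to 7.8 kcal/mol above the complex of the two partners, in electronic energy at B3LYP-D3(BJ)/def2-SVP in the gas phase. Counted from the complex of the two partners the barrier in electronic energy at B3LYP-D3(BJ)/def2-SVP in the gas phase is 7.5 kcal/mol higher than counted from the separated molecules. Keep basis-set superposition in mind: with a double-zeta basis, partners that sit close use each other's basis functions, so the complex and the saddle point both come out a few kcal/mol too low relative to the separated molecules.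

What happens when only the basis set is changed? That single point yields a barrier that comes to 3.8 kcal/mol above the separated molecules, in electronic energy at B3LYP-D3(BJ)/def2-TZVP//B3LYP-D3(BJ)/def2-SVP in the gas phase. The next one keeps that basis set and takes another functional, and it yields a barrier that comes to 2.1 kcal/mol above the separated molecules, in electronic energy at PBE0-D3(BJ)/def2-TZVP//B3LYP-D3(BJ)/def2-SVP in the gas phase.

What of the whole step, from the two reactants to the ring? The optimised minima give a -61.4 kcal/mol reaction energy between the separate, relaxed molecules of the two sides, in electronic energy at B3LYP-D3(BJ)/def2-SVP in the gas phase. The single point with the new basis set gives a -54.3 kcal/mol reaction energy between the separate, relaxed molecules of the two sides, in electronic energy at B3LYP-D3(BJ)/def2-TZVP//B3LYP-D3(BJ)/def2-SVP in the gas phase. The one with the other functional gives a -65.8 kcal/mol reaction energy between the separate, relaxed molecules of the two sides, in electronic energy at PBE0-D3(BJ)/def2-TZVP//B3LYP-D3(BJ)/def2-SVP in the gas phase.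

One question remains for a careful reader: how far does each single point stand from the barrier at the level of the geometry? Take the basis set again: set against B3LYP-D3(BJ)/def2-SVP, B3LYP-D3(BJ)/def2-TZVP//B3LYP-D3(BJ)/def2-SVP raises the barrier, counted from the separated molecules, by 3.5 kcal/mol; both barriers are in electronic energy in the gas phase. Then the other functional: set against B3LYP-D3(BJ)/def2-SVP, PBE0-D3(BJ)/def2-TZVP//B3LYP-D3(BJ)/def2-SVP raises the barrier, counted from the separated molecules, by 1.8 kcal/mol; both barriers are in electronic energy in the gas phase.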